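`O=[C:5]([N:2]=[N+:8]=[N-:4])[c:1]1ccccc1C1CCCC1`

Start with what is bonded to what. The carbonyl carbon C5 carries three things: the carbonyl oxygen, the benzene ring through the ring carbon C1, and the azide chain through N2. That chain runs N2, N8, N4, with a formal plus charge on N8 and a formal minus charge on N4. The ring carbon next to C1 bears a cyclopentyl group, a saturated ring of five carbons, so the carbonyl group and the cyclopentyl group stand on adjacent ring carbons. The starting material is an acyl azide, and the reaction as drawn is `O=[C:5]([N:2]=[N+:8]=[N-:4])[c:1]1ccccc1C1CCCC1>>[N:4]#[N:8].O=[C:5]=[N:2][c:1]1ccccc1C1CCCC1`.

Now compare the connections on the two sides. On the left, C1 is bonded to C5. On the right, C1 is bonded to N2, and C5 has no bond to the benzene ring at all. The aryl group has therefore shifted from carbon to nitrogen, one atom along the chain. N2 starts with bonds to C5 and N8 and ends with bonds to C5 and C1, while N8 and N4 leave as a molecule of nitrogen gas, `N#N`. C5 keeps its oxygen and ends with double bonds to both oxygen and N2, which makes the other product the aryl isocyanate `O=C=Nc1ccccc1C1CCCC1`.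

A tally of the nitrogens comes out right: three on the left, and on the right one in the isocyanate group and two in nitrogen gas. Two bonds break in this step and one new bond forms. Nothing in the cyclopentyl group changes, and no hydrogen shifts anywhere. The benzene ring still carries the cyclopentyl group on the carbon next to C1, now with nitrogen on C1 in place of carbon. The question for a chemist planning this step is how high the saddle point stands for the shift of C1 from C5 to N2.

Each number in a solvent rests on single points at the gas-phase geometries, in electronic energy at B3LYP-D3(BJ)/def2-SVP, and is set against the gas phase; the barrier is counted from the minimum at the reactant end of the path; up to 0.5 kcal/mol counts as about the same. For that shift of the aryl group, the calculation gives a barrier of 36.2 kcal/mol in the gas phase. In acetonitrile the conductor-like model lowers the barrier by 2.5 kcal/mol and SMD lowers it by 1.9 kcal/mol. In toluene the conductor-like model lowers the barrier by 1.3 kcal/mol and SMD lowers it by 0.7 kcal/mol. Of the two solvents in the conductor-like model, acetonitrile gives the lower barrier, by 1.2 kcal/mol. The charges are IAO charges. The labelled atoms are the ring carbon C1, the carbonyl carbon C5 and the azide nitrogens N2, N8 and N4: C1-N2 forms, C1-C5 breaks, N2-N8 breaks, C5-N2 rises to a double bond and N8-N4 rises to a triple bond. The labelled atoms bear 0.40 e less charge, whatever its sign, at the transition state than at the reactant end of the path. Of every 100 steps computed alike whose labelled atoms bear over 0.10 e less charge, signs aside, at the transition state, acetonitrile in the conductor-like model lowers the barrier in 31, leaves it about the same in 38 and raises it in 31: this step is one of the 31 with the lower barrier; in SMD acetonitrile lowers this step's barrier. This step's gas-phase barrier is better taken from ωB97M-V/def2-TZVP, which on the same geometries gives 27.2 kcal/mol.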